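`FC(F)(F)[C:9]1=[C:1](C(F)(F)F)[C@@H:5]2O[C@H:7]1[CH:4]=[CH:3]2>>FC(F)(F)[C:9]#[C:1]C(F)(F)F.o1[cH:5][cH:3][cH:4][cH:7]1`

`FC(F)(F)[C:9]1=[C:1](C(F)(F)F)[C@@:5]2(c3ccoc3)O[C@@H:7]1[CH:4]=[CH:3]2>>FC(F)(F)[C:9]#[C:1]C(F)(F)F.c1cc(-[c:5]2o[cH:7][cH:4][cH:3]2)co1`

The two reactions shown share their class: either one, taken from left to right as drawn, is a retro-Diels-Alder loss of an alkyne from a 7-oxanorbornadiene to a furan.

A single change separates the two structures: C5 bears a hydrogen atom in the hydrogen member and a 3-furyl group in the 3-furyl member. In each member the left-hand side is one bicyclic molecule, a six-membered carbon ring spanned by an oxygen bridge. The oxygen links the bridgehead carbons C5 and C7. C1 and C9, each bearing a trifluoromethyl group, share one double bond of the ring, and C3 and C4 share the other. The right-hand side consists of two separate molecules: an alkyne with C1 and C9 at its triple bond, and a furan whose five-membered ring holds the oxygen, C5, C3, C4 and C7. Two bonds break in both reactions, C5-C1 and C7-C9, which tie C1 and C9 to the bridgeheads. C9-C1 rises to a triple bond, C5-C3 and C4-C7 each rise to a double bond, and C3-C4 drops to a single bond. The changed group sits on C5, an atom whose bonds change, on both sides. On the left-hand side C5 is bonded to the bridge oxygen, C1 and C3; on the right-hand side it is bonded to the ring oxygen and C3. The right-hand furan of the 3-furyl member bears a second furan ring on C5.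

The four numbers rest on the structures optimised at B3LYP-D3(BJ)/def2-SVP; two reaction energies within 1.0 kcal/mol of each other are too close to call; otherwise the more negative one is named as the lower; the four reaction energies are electronic energies, computed for the gas phase; right-hand side less left-hand side, taken between the separate, relaxed molecules of the two sides: that is either member's reaction energy. Taken at M06-2X/def2-TZVP, the reaction energy is 21.3 kcal/mol in the hydrogen member's case and 18.0 kcal/mol in the 3-furyl member's, so that the 3-furyl member lies 3.3 kcal/mol lower. At ωB97M-V/def2-TZVP the reaction energy of the hydrogen member is 25.8 kcal/mol and that of the 3-furyl member 23.8 kcal/mol; the difference comes to 2.0 kcal/mol, and the lower value belongs to the 3-furyl member. On paper, the 3-furyl member's reaction forwards and the hydrogen member's backwards add up to an exchange, whose energy is the 3-furyl member's reaction energy less the hydrogen member's. On going from M06-2X/def2-TZVP to ωB97M-V/def2-TZVP the reaction energy of the hydrogen member shifts by +4.5 kcal/mol, the one of the 3-furyl member by +5.8 kcal/mol: the difference goes from -3.3 kcal/mol to -2.0 kcal/mol, a change of 1.3 kcal/mol. For this class the count runs over 202 pairs, which draw on 157 reactions: a pair's difference changes by a median of 0.2 kcal/mol, against 4.5 kcal/mol for a reaction energy alone, both as sizes; in eight pairs out of ten the change is 0.8 kcal/mol or less; of 100 pairs with a lower member at M06-2X/def2-TZVP, that member is still the lower at ωB97M-V/def2-TZVP in 95, the other one in none, and the call is too close in 5; this pair was itself counted. In the case of one more pair from this class, estimate the difference at ωB97M-V/def2-TZVP by the one at M06-2X/def2-TZVP; eight times out of ten the two lie within 0.8 kcal/mol; the lower member stays the lower in 95 of 100 pairs that can be ranked; single reaction energies are shifted at least twice as much, 4.5 kcal/mol against 0.2 kcal/mol in the median; the accuracy of either level is not what these counts test. For this pair the rule is off by 1.3 kcal/mol, a miss outside the 0.8 kcal/mol that covers eight pairs in ten; and the 3-furyl member keeps the lower reaction energy from M06-2X/def2-TZVP to ωB97M-V/def2-TZVP.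

How often such an estimate holds was counted on some computed cases of the class; for further cases it may hold less often.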